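Take the bonds that have to be made and broken in `[CH3:4][OH:3].CC(C)/[CH:7]=[N:6]/C>>[CH2:4]=[O:3].CC(C)[CH2:7][NH:6]C`: H4-C7 and H3-N6 form, H4-C4 and O3-H3 break. As drawn, from left to right, this step is an uncatalysed transfer of two hydrogens from an alcohol to an imine. What are the two molecules? On the left stands methanol, `[CH3:4][OH:3]`: C4 carries H4 and two further hydrogens, and its oxygen, O3, carries H3. Beside it stands the imine `C/[N:6]=[CH:7]/C(C)C`. C7 carries one hydrogen and an isopropyl group and is doubly bonded to N6, while N6 carries a methyl group and no hydrogen. The double bond is drawn with the isopropyl group and the methyl group on opposite sides. No atom in either molecule bears a formal charge. Which hydrogen goes where? H4 starts on carbon and ends on carbon, passing from C4 to C7. H3 starts on oxygen and ends on nitrogen, passing from O3 to N6. You therefore have two reacting atoms in each molecule, bonded to one another: C4 and O3 in the alcohol, C7 and N6 in the imine. What happens to the bonds within those pairs? C4-O3 rises to a double bond, and C7-N6 drops to a single bond. No carbon-carbon bond forms or breaks, and the isopropyl group and the methyl group stay as they are. What do you have on the right? Formaldehyde, `C=O`, and the secondary amine `C[NH:6][CH2:7]C(C)C`, in which C7 now bears two hydrogens and N6 bears one. Barriers from the separated molecules, in electronic energy, in the gas phase, on geometries optimised at B3LYP-D3(BJ)/def2-SVP. From M06-2X/def2-TZVP to ωB97M-V/def2-TZVP this step's barrier goes from 29.5 kcal/mol to 29.5 kcal/mol: by 0.0 kcal/mol. Among the 76 steps of its class computed alike the median move is -0.2 kcal/mol; between -0.6 kcal/mol and +0.1 kcal/mol lie eight of ten: this step lies inside that span. A small median move, -0.2 kcal/mol: what counts on a next step of this class computed alike is the allowance, 0.4 kcal/mol around the barrier at M06-2X/def2-TZVP with the median added: it held in eight of ten or more of these steps. This step's own sum, 29.3 kcal/mol, misses its barrier at ωB97M-V/def2-TZVP by 0.2 kcal/mol: within the allowance; with nothing added the two barriers lie 0.0 kcal/mol apart; this step is itself among the 76 steps counted.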